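What can be read off the drawing alone? In `C=[C:5](/[N:3]=[N:1]/N)[CH:2](N)[NH2:7]` the carbon C2 carries two amino nitrogens, one of which is N7 with the hydrogen H7. C2 is joined to C5, which also bears a terminal methylene group and the nitrogen N3. N3 is doubly bonded to N1, and N1 carries an amino group of its own. H7, N7, C2, C5, N3 and N1 thus make up a loop of six atoms. The products are `[H]/[N:7]=[CH:2]\N` and `C=[C:5]=[N:3][NH:1]N`. To get there, N7-H7 breaks, N1-H7 forms and C2-C5 breaks. C2-N7 rises to a double bond, C5-N3 rises to a double bond, and N3-N1 drops to a single bond.

What would one make of this with no number at hand? The forecaster reasoned that the two nitrogen substituents on C2 should steady that carbon as its bond to C5 loosens. It reasoned that the cumulated product fragment would be an uncomfortable one, so the barrier should stay above that of simple cases of this kind. The forecaster thought that N1 lay close to H7 and was well aligned, so the hydrogen should move at the start, with the old bond to hydrogen stretching ahead of the new one. The carbon-carbon bond was expected to let go only beyond the saddle point. The forecaster pictured a transition state midway along the changes, and it expected a path in two distinguishable stages.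

Before any number is quoted, the conventions have to be known: energies are given in electronic energy at B3LYP-D3(BJ)/def2-SVP in the gas phase, unless something else is named, and a barrier is counted from the minimum at the reactant end of the path. Likewise, bond orders are Wiberg bond orders in the IAO basis and charges are IAO charges.

Where do the three bonds stand in the middle of the stretch? The thing to look at is the hydrogen between its two nitrogens, next to the gap between C2 and C5. The calculation gives this: 50% into the stretch of the path in which the bonds change, the electronic energy at B3LYP-D3(BJ)/def2-SVP in the gas phase stands at 41.3 kcal/mol above the minimum at the reactant end of the path; N1-H7 is 1.64 Å long (bond order 0.16), N7-H7 is 1.05 Å long (0.75), C2-C5 is 2.22 Å long (0.41).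

Where does the top lie? The calculation finds that the transition state comes at 66% of the stretch of the path in which the bonds change. On the position: the blind forecast that the transition state would be central holds: judged by how far the bond changes have come, the transition state is central.

How high is it? At the top the calculation gives a 45.9 kcal/mol barrier in electronic energy above the minimum at the reactant end of the path at B3LYP-D3(BJ)/def2-SVP in the gas phase. On the same geometries the second level yields a 55.7 kcal/mol barrier in electronic energy above the minimum at the reactant end of the path at ωB97M-V/def2-TZVP//B3LYP-D3(BJ)/def2-SVP in the gas phase. On the height: the blind forecast of 34.0 kcal/mol for the barrier in electronic energy above the minimum at the reactant end of the path at B3LYP-D3(BJ)/def2-SVP in the gas phase came out 11.9 kcal/mol too low.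

Which bond goes when? For the carbon-carbon bond and the hydrogen, along the path C2-C5 changes before N7-H7, and along the path N1-H7 lags behind C2-C5. So the forecast that the hydrogen would move first, with the carbon-carbon bond letting go only beyond the saddle point, does not hold. On the two bonds to hydrogen: the blind forecast that N7-H7 would change before N1-H7 along the path does not hold: along the path N7-H7 and N1-H7 change together. On the shape of the path: the forecast that the path would run in two stages does not hold: the path has a single stage.

What remains to be checked is the product end, where the question is on which nitrogen H7 sits and what separates the two fragments: 99% into the stretch of the path in which the bonds change, the electronic energy at B3LYP-D3(BJ)/def2-SVP in the gas phase stands at 31.4 kcal/mol above the minimum at the reactant end of the path; N1-H7 is 1.05 Å long (bond order 0.76), N7-H7 is 1.70 Å long (0.14), C2-C5 is 2.71 Å long (0.03).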